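Given the drawn step `c1(CC/[CH:1]=[CH:9]/C(c2cc(F)ccc2)=O)ccccc1.[CH:5]1=[CH:6][CH:4]=[CH:3]C1.c1ccccc1Nc1c(c(c1=O)=O)Nc1ccccc1>>[CH:6]1=[CH:4][C@H:3]2[C@@H:9]([C@@H:1](CCc3ccccc3)[C@@H:5]1C2)C(c1cccc(c1)F)=O.c1cc(Nc2c(c(=O)c2=O)Nc2ccccc2)ccc1`, what is the barrier, and how long are C1-C5 and C9-C3 in the transition state? On the left stand the substrate, the cyclopentadiene and the diphenylsquaramide, and the diphenylsquaramide reappears unchanged on the right. The substrate carries the ketone carbonyl group on C9 and the phenylethyl chain on C1. Between the drawn sides, C1-C5 and C9-C3 form, C9-C1, C5-C6 and C4-C3 drop to single bonds, and C6-C4 rises to a double bond. This is a Diels-Alder reaction of an unsaturated carbonyl compound with a squaramide beside it.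

The forecaster had the structures, the changing bonds, the method and what was asked, and no number. The forecaster expected the nitrogen-hydrogen groups of the diphenylsquaramide to hold the ketone oxygen and to draw electron density from the carbonyl group. That polarisation should place the largest electrophilic character on C1, so C1-C5 should be the tighter forming bond. C9 should gain negative charge next to the carbonyl group, so the forecaster reasoned that C9-C3 would be the looser one. The forecaster thought that the fluorinated aryl ketone would add slightly to this polarisation. The phenethyl chain on C1 should oppose it to a degree. The forecaster concluded that the two lengths would differ clearly but not extremely. For the barrier, the forecaster assumed that the partners would lie associated at the reference, so association should give no reduction. The forecaster reasoned that the squaramide would remove a moderate part of the uncatalysed height. The reactive diene should help, while the substituent on the alkene should cost some energy.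

The neural network potential OrbMol v2 provided both energies and geometries. The potential was trained to match ωB97M-V/def2-TZVPD. A small network taught on related steps at the potential's target DFT level corrected both geometries and energies. The scale is gas-phase electronic energy, from the reactant-side minimum; in that minimum the molecules lie together as a single complex. This step has a reaction energy of -22.3 kcal/mol from start to end of the path, where the products stay together as one complex. Its height comes out as a 15.0 kcal/mol barrier; the blind forecast of 15.0 kcal/mol for the barrier came out right to the printed digit. The barrier counts from a single conformer and arrangement of the partners, and a lower one is not ruled out.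

The bond orders are Wiberg's, by GFN2-xTB. Within the alkene and diene framework, the saddle point has C9-C1 with a bond order of 1.39 at the transition state, C5-C6 with a bond order of 1.40 and C4-C3 with a bond order of 1.53. The same structure shows C6-C4 with a bond order of 1.38. The new contacts there carry C1-C5 with a bond order of 0.42 and C9-C3 with a bond order of 0.19.

The product has a C1-C5 separation of 1.56 Å at the end of the path and C9-C3 at 1.58 Å at the end of the path. Now the lengths in question. The optimised saddle point has C1-C5 at 2.03 Å in the transition state; the forecast of 2.05 Å for C1-C5 turned out 0.02 Å too long. The same structure places C9-C3 at 2.47 Å at the saddle; the forecast of 2.60 Å for C9-C3 ended up 0.13 Å too long. The drawing leaves out a hydrogen bond from a hydrogen on nitrogen of the diphenylsquaramide to a carbonyl oxygen (two bonds from C9), present at all three points. Not drawn is a hydrogen bond at all three points, from another hydrogen on nitrogen of the diphenylsquaramide to a carbonyl oxygen (two bonds from C9). The carbonyl group on the alkene lies away from the diene (exo), and the other approach is not told here.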